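What bonds change in `O=C1CC[N+:9](=[CH2:7])[N-:1]1.CC(C)OC[C:3]#[CH:2]>>CC(C)OC[C:3]1=[CH:2][CH2:7][N:9]2CCC(=O)[N:1]21`, and what barrier does the calculation give for this step?

Two bonds have to be made, C7-C2 and N1-C3, and none is broken outright; C7-N9 drops to a single bond, and C2-C3 drops to a double bond. As drawn, from left to right, this step is a 1,3-dipolar cycloaddition of an azomethine imine to an alkyne. The azomethine imine `[CH2:7]=[N+:9]1CCC(=O)[N-:1]1` is a five-membered ring of N1, N9, two methylene carbons and a carbonyl carbon. N1 carries the formal negative charge and is bonded to the carbonyl carbon; N9 carries the formal positive charge and holds the exocyclic methylene carbon C7 by a double bond. The alkyne `[CH:2]#[C:3]COC(C)C` is terminal: C2 bears a hydrogen, and C3 bears a methylene group whose oxygen carries an isopropyl group. C7 and N1 are the reacting ends of the azomethine imine, linked through N9, and they meet C2 and C3 respectively. The product `CC(C)OC[C:3]1=[CH:2][CH2:7][N:9]2CCC(=O)[N:1]12` has a new five-membered ring of N1, C3, C2, C7 and N9, fused to the original ring at the nitrogen-nitrogen bond, and it carries no formal charges. In it, C3 bears the ether side chain and is bonded to N1, and C7 is now a methylene carbon.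

Gas phase, electronic energies, barriers from the separated molecules; the geometries come from B3LYP-D3(BJ)/def2-SVP. This step's barrier is 12.3 kcal/mol at B3LYP/def2-SVP and 2.5 kcal/mol at B3LYP-D3(BJ)/def2-SVP: it moves by -9.8 kcal/mol. Computed alike, 392 steps of its class show a median move of -8.6 kcal/mol; the middle eight tenths reach from -10.1 kcal/mol to -7.3 kcal/mol: this step lies inside that span. What to allow for on a next step of this class computed alike: 1.5 kcal/mol around the barrier at B3LYP/def2-SVP with the class's median added, as in eight of ten or more of these steps. This step itself: 12.3 kcal/mol at B3LYP/def2-SVP against 2.5 kcal/mol at B3LYP-D3(BJ)/def2-SVP, 9.8 kcal/mol apart; with the median added 3.7 kcal/mol, 1.2 kcal/mol apart: within the allowance. This step is one of the 392 steps counted.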